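How much does the barrier of this hydrogen shift differ when I change the level of theory?

Start with the bonds, reading them off `FC(F)(F)O[CH2:8]/[CH:9]=[CH:2]\[CH:10]=[CH:11]/[CH:4]=[CH2:6]` and `FC(F)(F)O/[CH:8]=[CH:9]/[CH:2]=[CH:10]\[CH:11]=[CH:4]/[CH3:6]`. The bond H8-C6 forms and the bond H8-C8 breaks. The hydrogen H8 leaves C8, the carbon bonded to the oxygen of the trifluoromethoxy group, and ends up on C6, the methylene end of the chain. The carbons between them have to rearrange their bonds as well. C8-C9 rises to a double bond, C9-C2 drops to a single bond, C2-C10 rises to a double bond, C10-C11 drops to a single bond, C11-C4 rises to a double bond, and C4-C6 drops to a single bond. Three double bonds stand in the reactant and three in the product, each moved along the chain by one position.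

The saddle point and the minima on both sides were optimised at B3LYP-D3(BJ)/def2-SVP. Every other level is a single point on those geometries. Two questions are open. Which way does the barrier shift at each of the other levels, and by how much? And what do the barriers themselves come to? For the numbers, the level is B3LYP-D3(BJ)/def2-SVP in the gas phase and the energies are given in electronic energy, unless something else is named; a barrier is counted from the reactant at its lowest located minimum.

Now the shifts, one level at a time. The calculation has it that in electronic energy in the gas phase, the change from B3LYP-D3(BJ)/def2-SVP to B3LYP/6-31G(d)//B3LYP-D3(BJ)/def2-SVP raises the barrier, counted from the reactant at its lowest located minimum, by 3.7 kcal/mol. Then comes a level whose functional and basis set both carry other names, and here in electronic energy in the gas phase, the change from B3LYP-D3(BJ)/def2-SVP to ωB97X-D/def2-TZVP//B3LYP-D3(BJ)/def2-SVP raises the barrier, counted from the reactant at its lowest located minimum, by 4.2 kcal/mol.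

What, then, is the barrier at each level? Taking the levels in the same sequence, on the geometries optimised at B3LYP-D3(BJ)/def2-SVP, the saddle point's and those of the minima on both sides, the barrier in electronic energy above the reactant at its lowest located minimum in the gas phase comes to 19.8 kcal/mol at B3LYP-D3(BJ)/def2-SVP, 23.5 kcal/mol at B3LYP/6-31G(d) and 23.9 kcal/mol at ωB97X-D/def2-TZVP.

The reaction energies get the same treatment, level by level. The calculation assigns the step a reaction energy in electronic energy between the separate, relaxed molecules of the two sides at B3LYP-D3(BJ)/def2-SVP in the gas phase that comes to -4.0 kcal/mol. Next comes a reaction energy in electronic energy between the separate, relaxed molecules of the two sides at B3LYP/6-31G(d)//B3LYP-D3(BJ)/def2-SVP in the gas phase that comes to -4.9 kcal/mol. The third entry is a reaction energy in electronic energy between the separate, relaxed molecules of the two sides at ωB97X-D/def2-TZVP//B3LYP-D3(BJ)/def2-SVP in the gas phase that comes to -4.1 kcal/mol.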